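I read the drawing first: `CC(C)/[CH:2]=[S+:5]/[O-:4].Clc1ccc([C:8]#[CH:9])cc1>>CC(C)[C@H:2]1[S:5][O:4][C:8](c2ccc(Cl)cc2)=[CH:9]1`. C2 carries an isopropyl group and one hydrogen, and it sits next to S5, which bears O4. C8 carries the chlorophenyl ring. C9 is the alkyne end and carries one hydrogen. C2-C9 and O4-C8 must form. C2-S5 drops to a single bond. The product ring has five atoms.

The step drawn here, read from left to right, is a 1,3-dipolar cycloaddition of a sulfine (a thiocarbonyl oxide) to an alkyne.

What would one expect from these structures? The forecaster reasoned that a sulfine is a weak dipole and that an alkyne is a poor partner for it. It expected a barrier above the nitrone and azide range and still within reach. The forecaster reasoned that two strong new bonds would replace a weak carbon-sulfur pi bond and an alkyne pi bond. It expected the product to gain a conjugated aryl enol ether unit. The forecaster judged that the weak sulfur-oxygen single bond would hold the energy release back. It expected less release than triazole formation would give.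

Now I need an energy. Energies are given in electronic energy at ωB97M-V/def2-TZVP//B3LYP-D3(BJ)/def2-SVP in the gas phase, unless something else is named, and a barrier is counted from the separated molecules.

The calculation gives a barrier of 21.0 kcal/mol in electronic energy above the separated molecules at ωB97M-V/def2-TZVP//B3LYP-D3(BJ)/def2-SVP in the gas phase. The blind forecast of 18.0 kcal/mol for the barrier in electronic energy above the separated molecules at ωB97M-V/def2-TZVP//B3LYP-D3(BJ)/def2-SVP in the gas phase came out 3.0 kcal/mol too low.

I move to the next kind of energy. With zero-point energy I note a barrier of 21.7 kcal/mol in electronic energy with zero-point energy above the separated molecules at ωB97M-V/def2-TZVP//B3LYP-D3(BJ)/def2-SVP in the gas phase. Going from electronic energy to electronic energy with zero-point energy at B3LYP-D3(BJ)/def2-SVP in the gas phase moves the barrier, counted from the separated molecules, by 0.7 kcal/mol, which counts as about the same.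

The enthalpy of activation is the heat content of the saddle point minus that of the separated molecules, with zero-point and thermal motion counted in. I write down a barrier of 21.4 kcal/mol in enthalpy above the separated molecules at ωB97M-V/def2-TZVP//B3LYP-D3(BJ)/def2-SVP in the gas phase. Going from electronic energy to enthalpy at B3LYP-D3(BJ)/def2-SVP in the gas phase moves the barrier, counted from the separated molecules, by 0.4 kcal/mol, which counts as about the same.

Then I write down a barrier of 33.6 kcal/mol in free energy (harmonic, 1 atm) above the separated molecules at ωB97M-V/def2-TZVP//B3LYP-D3(BJ)/def2-SVP in the gas phase. Going from electronic energy to free energy (harmonic, 1 atm) at B3LYP-D3(BJ)/def2-SVP in the gas phase raises the barrier, counted from the separated molecules, by 12.6 kcal/mol.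

I turn to the low modes. Here I note a barrier of 35.1 kcal/mol in free energy (low modes after Grimme, 1 atm) above the separated molecules at ωB97M-V/def2-TZVP//B3LYP-D3(BJ)/def2-SVP in the gas phase.

I change the standard state. That gives a barrier of 31.7 kcal/mol in free energy (harmonic, 1 M) above the separated molecules at ωB97M-V/def2-TZVP//B3LYP-D3(BJ)/def2-SVP in the gas phase. With both changes I note a barrier of 33.2 kcal/mol in free energy (low modes after Grimme, 1 M) above the separated molecules at ωB97M-V/def2-TZVP//B3LYP-D3(BJ)/def2-SVP in the gas phase.

Where does the step lead? I find a reaction energy of -48.9 kcal/mol in electronic energy between the minima at the two ends of the path at ωB97M-V/def2-TZVP//B3LYP-D3(BJ)/def2-SVP in the gas phase. I also find a reaction energy of -58.7 kcal/mol in electronic energy between the minima at the two ends of the path at B3LYP-D3(BJ)/def2-SVP in the gas phase. My final figure is a reaction energy of -54.3 kcal/mol in electronic energy between the separate, relaxed molecules of the two sides at ωB97M-V/def2-TZVP//B3LYP-D3(BJ)/def2-SVP in the gas phase. The blind forecast of -31.0 kcal/mol for the reaction energy in electronic energy between the separate, relaxed molecules of the two sides at ωB97M-V/def2-TZVP//B3LYP-D3(BJ)/def2-SVP in the gas phase came out 23.3 kcal/mol too high.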